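Which bonds change in this step, and where does its barrier stand among the steps of its class? In `CC(C)C[C:7](=[O:9])/[CH:4]=[CH:8]\[O:3][SiH:1](C)C>>CC(C)C/[C:7]([O:9][SiH:1](C)C)=[CH:4]/[CH:8]=[O:3]`, the left-hand structure carries an isobutyl group and the carbonyl oxygen O9 on C7, and one hydrogen on each of C4 and C8. C8 also bears O3, and O3 bears Si1, which holds one hydrogen and two methyl groups. As drawn, from left to right, this step is a 1,5-shift of a silyl group between the two oxygens of a silyl enol ether of a 1,3-dicarbonyl compound.

The isobutyl group is joined to C7 through its methylene carbon, and the branching carbon next to that methylene holds two methyl groups. Three carbons, C8, C4 and C7, lie between the two oxygens, so O3, C8, C4, C7 and O9 make a chain of five atoms with silicon on its O3 end. That chain holds two double bonds in the reactant, one between C7 and O9 and one between C4 and C8, and C7 and O3 stand on the same side of the second as drawn. O9 has C7 as its single partner, and O3 has two, C8 and Si1.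

Silicon changes its oxygen: O9-Si1 forms and O3-Si1 breaks. Along the chain, C7-C4 rises to a double bond and C8-O3 rises to a double bond, while O9-C7 drops to a single bond and C4-C8 drops to a single bond. New in `CC(C)C/[C:7](=[CH:4]/[CH:8]=[O:3])[O:9][SiH:1](C)C` are the silyl group on O9 and a carbonyl group at C8, which keeps its hydrogen. As drawn, O9 and C8 stand on the same side of the new double bond between C7 and C4. The isobutyl group and the hydrogen and two methyl groups on silicon are the same on both sides of the arrow.

Electronic energies in the gas phase, barriers from the reactant at its lowest located minimum; both levels on geometries from B3LYP-D3(BJ)/def2-SVP. From B3LYP/def2-SVP to B3LYP-D3(BJ)/def2-SVP this step's barrier goes from 8.7 kcal/mol to 7.6 kcal/mol: by -1.1 kcal/mol. Of its class 96 steps are computed alike: for them that move has a median of -0.3 kcal/mol, and eight of ten lie between -0.8 kcal/mol and +0.4 kcal/mol: this step lies under the lower end of that span. Between B3LYP/def2-SVP and B3LYP-D3(BJ)/def2-SVP the class's median move is small, -0.3 kcal/mol: on a next step of this class computed alike it is the allowance that counts: 0.7 kcal/mol around the barrier at B3LYP/def2-SVP with the median added, as in eight of ten or more of these steps. For this step the sum is 8.4 kcal/mol and the barrier at B3LYP-D3(BJ)/def2-SVP 7.6 kcal/mol: 0.8 kcal/mol apart, outside the allowance; with nothing added the two barriers lie 1.1 kcal/mol apart; this step is itself among the 96 steps counted.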